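A: On seeing `C[C:8]1(C)[CH2:6][O:1]1` go to `[CH-:6]=[O+:1][CH:8](C)C`, the forecaster thought of a ring opening joined to a hydrogen shift. The three-membered ring of the reactant holds O1, C6 and C8. C8 carries the two methyl groups. C6 carries H6.

B: And which bonds have to change, as drawn?

A: C8-C6 breaks, C6-H6 breaks, and C8-H6 forms. In the product C6 is a divalent carbon with a formal negative charge, next to an O1 with a formal positive charge. C8 ends with two methyl groups, the former H6 and O1 on it.

B: What did the forecaster make of the groups?

A: The forecaster reasoned that the methyl groups on C8 should help that carbon bear positive character as the ring bond stretches. It thought that they would also make C8 a willing acceptor of the migrating hydrogen. In the forecaster's view the oxygen lone pair would feed the empty orbital on C6, and the forecaster judged that the product would be tolerable only through that donation.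

B: How did it get from there to a barrier?

A: The forecaster argued that turning a normal closed-shell molecule into a singlet carbene should cost a great deal of energy. It reasoned that the transition state would have to stretch a carbon-carbon bond and move a hydrogen between carbons in the same step. A high barrier was therefore expected.

B: And the look of the transition state?

A: The forecaster inferred that a product lying high above the reactant should give a late, product-like transition state. It pictured the ring bond as largely broken there. For the hydrogen, the forecaster pictured an asymmetric bridge, and it expected H6 to sit slightly closer to C6 than to C8.

B: Then to the calculation. Where is H6 in the optimised saddle point?

A: Start where it starts: the reactant has C6-H6 measuring 1.10 Å at the reactant end of the path. The new bond is found as C8-H6 measuring 1.18 Å at the transition state. The forecast of 1.48 Å for C8-H6 was 0.30 Å too long.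

B: What does that bond become once the shift is complete?

A: The finished bond appears as C8-H6 measuring 1.11 Å at the product end of the path.

B: And the bond that H6 is leaving?

A: The saddle point has C6-H6 measuring 1.58 Å at the transition state. On this distance, the forecast of 1.32 Å for C6-H6 was 0.26 Å too short.

B: So much for the hydrogen. What of the ring bond?

A: It begins as C8-C6 measuring 1.47 Å at the reactant end of the path, and the saddle point shows C8-C6 measuring 1.90 Å at the transition state.

B: Lengths are one measure. How far have the bonds come in bond order?

A: A word on definitions: bond orders are Wiberg bond orders in the IAO basis and charges are IAO charges, at B3LYP-D3(BJ)/def2-SVP. By that measure C8-H6 has made 74% of its change in bond order at the transition state, and C6-H6 has made 78% of its change in bond order. For the ring bond, C8-C6 has made 70% of its change in bond order.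

B: And over all three?

A: The three forming and breaking bonds have made 74% of their change in bond order on average. The same analysis yields a synchronicity of 0.97 at the transition state. As to the position of the saddle point, the blind forecast that the transition state would be late holds: this is a late transition state.

B: Does the carbon-oxygen bond show anything yet?

A: The analysis assigns a C6-O1 bond order of 1.04 at the transition state.

B: Now the energies. By what convention?

A: What follows is electronic energy at ωB97M-V/def2-TZVP on geometries from B3LYP-D3(BJ)/def2-SVP in the gas phase wherever nothing else is named, with each barrier counted from the minimum at the reactant end of the path. The product side comes out with a reaction energy of 47.1 kcal/mol in electronic energy between the minima at the two ends of the path at ωB97M-V/def2-TZVP//B3LYP-D3(BJ)/def2-SVP in the gas phase.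

B: How high is the climb to the saddle point?

A: The computed profile has a barrier in electronic energy above the minimum at the reactant end of the path at ωB97M-V/def2-TZVP//B3LYP-D3(BJ)/def2-SVP in the gas phase that comes to 78.2 kcal/mol. The blind forecast of 66.0 kcal/mol for the barrier in electronic energy above the minimum at the reactant end of the path at ωB97M-V/def2-TZVP//B3LYP-D3(BJ)/def2-SVP in the gas phase was 12.2 kcal/mol too low.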